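As a bench chemist I read this from the drawing. Two partners stand at the reactant end of the path. One is `O=Cc1ccc([C:1]#[N+:3][S-:4])cc1`, a benzene ring with an aldehyde group on one carbon and, at the opposite ring position, the chain C1, N3, S4. C1 sits on the ring and is triple-bonded to N3, N3 carries the plus charge, and S4 at the end of the chain carries the minus charge. The other is propene, `C[CH:6]=[CH2:2]`, whose double bond joins C6, which holds the methyl group, to C2, the methylene end.

The change to look at is `O=Cc1ccc([C:1]#[N+:3][S-:4])cc1.C[CH:6]=[CH2:2]>>C[C@@H:6]1[C:1](c2ccc(C=O)cc2)=[N:3][S:4][CH2:2]1`. The step drawn here, read from left to right, is a 1,3-dipolar cycloaddition of a nitrile sulfide to an alkene. Reading the two sides against each other, C1 picks up C6 and S4 picks up C2, so two bonds form, C1-C6 and S4-C2. With them a five-membered ring closes, made of C1, N3, S4, C2 and C6. The triple bond C1-N3 is drawn as a double bond on the right, and C6-C2 drops to a single bond. The ring holds N3 bonded directly to S4, C1 still carries the benzene ring, and C6 still carries the methyl group. The aldehyde group is drawn alike on both sides.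

Unless something else is named, an energy here is an electronic energy at B3LYP-D3(BJ)/def2-SVP in the gas phase, and a barrier is counted from the complex of the two partners. The bond orders are of Wiberg's kind, in the IAO basis. The two pairs to watch are C1 with C6 and S4 with C2: at 2% of the stretch of the path in which the bonds change the electronic energy at B3LYP-D3(BJ)/def2-SVP in the gas phase is 7.7 kcal/mol above the complex of the two partners, with C1-C6 at 2.71 Å (bond order 0.05), S4-C2 at 3.02 Å (0.06).

Where does the transition state lie? The transition state lies at 37% of the stretch of the path in which the bonds change. How high is the barrier there? The calculation gives a 13.0 kcal/mol barrier in electronic energy above the complex of the two partners at B3LYP-D3(BJ)/def2-SVP in the gas phase. Next to it stands a 15.6 kcal/mol barrier in electronic energy above the complex of the two partners at ωB97M-V/def2-TZVP//B3LYP-D3(BJ)/def2-SVP in the gas phase. How far have the two forming bonds changed at that point? The two forming bonds have made 27% of their change in bond order at the transition state, on average: by that measure (under 40% early, over 60% late) it is early; where it lies on the way, in per cent of the stretch, is another measure. Along the path the bonds change in one stage.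

Now return to C1-C6 and S4-C2: at 50% of the stretch of the path in which the bonds change the electronic energy at B3LYP-D3(BJ)/def2-SVP in the gas phase is 11.0 kcal/mol above the complex of the two partners, with C1-C6 at 2.11 Å (bond order 0.47), S4-C2 at 2.62 Å (0.43). At 50% of that stretch the path is not yet at its end: the energy there lies 48.6 kcal/mol above the minimum at the product end of the path. The step comes with a reaction energy in electronic energy between the minima at the two ends of the path at B3LYP-D3(BJ)/def2-SVP in the gas phase that comes to -37.6 kcal/mol. With the geometries unchanged, a better level, ωB97M-V/def2-TZVP, gives this step a reaction energy of -47.7 kcal/mol.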